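The bonds to make and break in `[CH:6]#[N+:2][O-:8].C1CC[C:4](=[S:9])C1>>C1CC[C:4]2(C1)[O:8][N:2]=[CH:6][S:9]2` are these: C6-S9 and O8-C4 are the two new bonds, C6-N2 drops to a double bond, S9-C4 drops to a single bond, and N2-O8 is drawn as a single bond on both sides of the arrow.

As drawn, from left to right, this step is a 1,3-dipolar cycloaddition of a nitrile oxide to a thiocarbonyl group.

As a synthetic chemist I read the left side of the drawing atom by atom, starting with `[CH:6]#[N+:2][O-:8]`. It is a chain of three heavy atoms, C6, N2 and O8. C6 is joined to N2 by a triple bond, N2 carries the formal plus charge and O8 carries the formal minus charge. The one substituent on this chain is a hydrogen on C6. There is no carbon group on C6, and O8 has N2 as its sole neighbour.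

The partner, `[S:9]=[C:4]1CCCC1`, is cyclopentanethione: a five-membered carbon ring in which C4 carries S9 through a double bond. Two methylene groups of the ring stand right beside C4, and two further methylene groups complete the ring. C4 bears no hydrogen, and S9 has C4 as its sole neighbour.

Now pair up the atoms. The two ends of the three-atom chain, C6 and O8, take new partners, and the two atoms of the thiocarbonyl group receive them. C6 goes to S9 and O8 goes to C4, which puts the carbon end on sulfur and the oxygen end on carbon. N2 gains no new neighbour.

On the right stands `[CH:6]1=[N:2][O:8][C:4]2(CCCC2)[S:9]1`. Its new ring runs from C4 to O8, on to N2, C6 and S9, and back to C4. O8 now sits between N2 and C4, and S9 sits between C6 and C4. C6 keeps its hydrogen and is joined to N2 by a double bond. N2 and O8 carry no formal charge on this side of the arrow. C4 holds four single bonds, to O8, to S9 and to its two neighbouring methylene groups, and it is the spiro centre shared by the old carbon ring and the new ring. The carbon-carbon bonds of the old ring take no part in the change.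

How far a bond has come means the share that it has made of its change in Wiberg bond order between the path's two ends; energies are electronic, at B3LYP-D3(BJ)/def2-SVP, in the gas phase, counted from the complex of the two partners.

The barrier comes to 8.8 kcal/mol, the reaction energy to -32.2 kcal/mol.

The saddle point has C6-S9 at 2.40 Å (bond order 0.31) and O8-C4 at 2.43 Å (bond order 0.20).

On the mean the two forming bonds have come 25% of their way at the saddle point; the 64 steps of its class computed alike show a median of 23%, eight of ten between 18% and 24%: this step lies at the upper edge of that span, within a point of its end.

Halved at the median of their reaction energies, -35.4 kcal/mol, these steps show a median of 20% at the saddle points of the more downhill half and of 24% in the other half: in this class the bonds have come less far at the saddle points of the more downhill steps; this step is of the less downhill half.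

Over 154 classes computed alike the classes' saddle points lie at a median of 26% in the most downhill third of the classes, by their median reaction energies (-108.0 kcal/mol to -35.0 kcal/mol), of 39% in the middle third and of 51% in the third at the uphill end (-10.0 kcal/mol to +38.3 kcal/mol); this step's class, at -35.4 kcal/mol, stands in the first third; for related steps textbooks know this direction, the more downhill the earlier the saddle point, as the Hammond postulate.

On a next step of this step's class allow for 5 points to either side of the class's median: eight of ten or more of its steps lie within that; less far the more downhill that next step is. B3LYP-D3(BJ)/def2-SVP puts this step's reaction energy too high: on the same geometries ωB97M-V/def2-TZVP gives -40.7 kcal/mol. At ωB97M-V/def2-TZVP the median reaction energy for this step's class would be about -45 kcal/mol in place of -35.4 kcal/mol.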